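The new bonds in `Br[C:7]([CH:8]=[CH2:1])=[CH2:5].CCC(=O)/[CH:3]=[CH:4]\C>>CCC(=O)[C@H:3]1[CH2:1][CH:8]=[C:7](Br)[CH2:5][C@H:4]1C` are C1-C3 and C5-C4. Nothing is cut outright. C3-C4 drops to a single bond, C1-C8 drops to a single bond and C7-C5 drops to a single bond. C8-C7 rises to a double bond.

Read the drawing and the atoms fall into place. C1, C8, C7 and C5 are the four-carbon chain of the bromo compound, with the bromine on C7. C3 and C4 are the two alkene carbons of the ketone, with the propanoyl group on C3 and a methyl group on C4. The bromine stays on C7 in the product, whose ring has six carbons: C1, C3, C4, C5, C7 and C8.

As drawn, from left to right, this step is a Diels-Alder reaction. At the saddle point the reacting atoms form a ring of six atoms, and the arrangement is exo with respect to the propanoyl group and s-cis at its carbonyl.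

A chemist who wants to know how hard this step is asks for one figure, the barrier. But which figure is that? How high is the saddle point above the two starting molecules? How much does that height depend on the method used for the energy, with the structures left as they are? And does surrounding the molecules with a solvent change it?

To talk about any of this, the terms come first: energies are given in electronic energy at ωB97M-V/def2-TZVP//B3LYP-D3(BJ)/def2-SVP in the gas phase and a barrier is counted from the separated molecules, unless something else is named. This saddle point comes with an 18.9 kcal/mol barrier in electronic energy above the separated molecules at ωB97M-V/def2-TZVP//B3LYP-D3(BJ)/def2-SVP in the gas phase.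

Now hold the structures still and swap the method. With the saddle point and the minima on both sides kept as optimised at B3LYP-D3(BJ)/def2-SVP, the barrier in electronic energy above the separated molecules in the gas phase comes to 12.8 kcal/mol at B3LYP-D3(BJ)/def2-SVP, 11.8 kcal/mol at B3LYP-D3(BJ)/6-31G(d), 18.1 kcal/mol at M06-2X/def2-TZVP and 18.9 kcal/mol at ωB97M-V/def2-TZVP. Two of those figures can be read against the method that produced the geometries. With B3LYP-D3(BJ)/def2-SVP as the reference, B3LYP-D3(BJ)/6-31G(d)//B3LYP-D3(BJ)/def2-SVP moves the barrier, counted from the separated molecules, by no more than 1.0 kcal/mol, in electronic energy in the gas phase: the two values count as about the same. With B3LYP-D3(BJ)/def2-SVP as the reference, M06-2X/def2-TZVP//B3LYP-D3(BJ)/def2-SVP gives a barrier, counted from the separated molecules, that is 5.3 kcal/mol higher, in electronic energy in the gas phase.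

Next come the surroundings of the molecules, with four figures to go through. Going from the gas phase to a conductor-like polarizable continuum model of acetonitrile at B3LYP-D3(BJ)/def2-SVP, in electronic energy, moves the barrier, counted from the separated molecules, by 0.7 kcal/mol: the two values count as about the same. Going from the gas phase to the SMD (solvation model based on density) continuum model of acetonitrile at B3LYP-D3(BJ)/def2-SVP, in electronic energy, moves the barrier, counted from the separated molecules, by 0.3 kcal/mol: the two values count as about the same. Two further figures complete the round. Going from the gas phase to a conductor-like polarizable continuum model of toluene at B3LYP-D3(BJ)/def2-SVP, in electronic energy, moves the barrier, counted from the separated molecules, by 0.4 kcal/mol: the two values count as about the same. Going from the gas phase to the SMD (solvation model based on density) continuum model of toluene at B3LYP-D3(BJ)/def2-SVP, in electronic energy, moves the barrier, counted from the separated molecules, by 0.4 kcal/mol: the two values count as about the same.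

That leaves where the step leads, the ring `CCC(=O)[C@H]1CC=C(Br)C[C@H]1C`. The step has a -40.1 kcal/mol reaction energy in electronic energy between the minima at the two ends of the path at B3LYP-D3(BJ)/def2-SVP in the gas phase. The calculation shows a -43.0 kcal/mol reaction energy in electronic energy between the minima at the two ends of the path at ωB97M-V/def2-TZVP//B3LYP-D3(BJ)/def2-SVP in the gas phase.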